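`C[S@@:5]([CH2:2][CH3:8])=[N:6]S(=O)(=O)c1ccc(Br)cc1`

As drawn, sulfur S5 carries three groups: a methyl group, an ethyl group bound through its methylene carbon C2, and the nitrogen N6. N6 also carries a sulfonyl group, whose benzene ring has a bromine para to the sulfonyl sulfur. The reaction as drawn is `C[S@@:5]([CH2:2][CH3:8])=[N:6]S(=O)(=O)c1ccc(Br)cc1>>[CH2:8]=[CH2:2].C[S:5][NH:6]S(=O)(=O)c1ccc(Br)cc1`. The step drawn here, read from left to right, is a syn elimination of a sulfilimine over five centres, the nitrogen taking the beta hydrogen, giving an alkene and a sulfenamide.

The starting molecule is the sulfilimine `[CH3:8][CH2:2][S@:5](C)=[N:6]S(=O)(=O)c1ccc(Br)cc1`. On the right stand two molecules: ethene, `[CH2:8]=[CH2:2]`, and the sulfenamide `C[S:5][NH:6]S(=O)(=O)c1ccc(Br)cc1`. Both carbons of ethene come from the ethyl group: C2 is the carbon bound to sulfur, and C8 is the methyl carbon of that group, with three hydrogens, one of them H8. H8 passes from C8 to N6: H8-C8 breaks and H8-N6 forms. C2-S5 breaks, and the two carbons leave sulfur as ethene. C8-C2, a single bond in the sulfilimine, rises to a double bond in ethene. The sulfur-nitrogen bond is drawn double in the sulfilimine and single in the sulfenamide. In the sulfenamide, S5 has two neighbours, the methyl carbon and N6, while N6 has three: S5, the sulfonyl sulfur and the former H8. S5 bears a stereo mark in the sulfilimine and none in the sulfenamide.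

A solvent model enters by single points alone, on the geometries optimised in the gas phase; every barrier here is an electronic energy at B3LYP-D3(BJ)/def2-SVP; a barrier is counted from the reactant at its lowest located minimum. This step's barrier stands at 23.1 kcal/mol in the gas phase and at 25.7 kcal/mol in a conductor-like polarizable continuum model of toluene; the shift with the change of medium is +2.6 kcal/mol. In the class as counted, 75 steps, eight of ten shifts lie from +0.7 kcal/mol to +2.5 kcal/mol, around a median of +1.7 kcal/mol; this step is one of the counted; it lies above that span. For a further step that belongs to this class, the barrier in the gas phase plus 1.7 kcal/mol serves as the estimate of the one in the conductor-like model of toluene; that estimate has a margin of 1.0 kcal/mol, the span's greatest distance from the median; what the margin covers is the shift's spread among the counted steps, not a model's error; at 1.0 kcal/mol the margin is over half of the median's 1.7 kcal/mol: the rule says which way the barrier shifts rather than how far. On the present step 23.1 kcal/mol plus 1.7 kcal/mol comes out at 24.8 kcal/mol; in the conductor-like model of toluene the calculation finds 25.7 kcal/mol; the two lie 0.9 kcal/mol apart, inside the margin; the barrier in the gas phase, left as it is, lies 2.6 kcal/mol from the value computed in the conductor-like model of toluene; a step past the span's end nearer the median may still be inside the margin, which goes by the longer side. On the same geometries the more reliable ωB97M-V/def2-TZVP gives this step a gas-phase barrier of 35.5 kcal/mol.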